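`COC(=O)C[C:2]([CH2:4][CH2:6][CH:1]=[CH2:7])=[CH2:9]`

Student: How far does the barrier of this rearrangement depend on the level at which it is evaluated?

Tutor: Begin with the ring of atoms in which the bonds change. At the saddle point the six reacting atoms C9, C2, C4, C6, C1 and C7 form a ring, and its shape is a boat. Now read the step from the drawn reaction, `COC(=O)C[C:2]([CH2:4][CH2:6][CH:1]=[CH2:7])=[CH2:9]>>COC(=O)C[C:2](=[CH2:4])[CH2:9][CH2:7][CH:1]=[CH2:6]`. In the reactant, C2 carries a methylene end C9, the chain that runs through C4 and C6 to the vinyl group of C1 and C7, and a further methylene group that leads to the methyl ester. C7-C9 forms between the two alkene ends. C6-C4 breaks in the middle of the chain. C4-C2 rises to a double bond and C2-C9 drops to a single bond. On the other side, C1-C6 rises to a double bond and C7-C1 drops to a single bond. Written without labels, the reactant is `C=CCCC(=C)CC(=O)OC` and the product is `C=CCCC(=C)CC(=O)OC`, the same string of atoms; the labels alone tell the two apart.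

The saddle point and the minima on both sides were optimised once, and every other level is a single point on those structures. Before any energy, the convention: the level is B3LYP-D3(BJ)/def2-SVP in the gas phase and the energies are given in electronic energy, unless something else is named; a barrier is counted from the reactant at its lowest located minimum.

What does each of the other levels do to the barrier? Take first the two that keep the name of the geometry's level and exchange the basis set. Set against B3LYP-D3(BJ)/def2-SVP, B3LYP-D3(BJ)/6-31G(d)//B3LYP-D3(BJ)/def2-SVP moves the barrier, counted from the reactant at its lowest located minimum, by 0.3 kcal/mol, which counts as about the same, both in electronic energy in the gas phase. Set against B3LYP-D3(BJ)/def2-SVP, B3LYP-D3(BJ)/def2-TZVP//B3LYP-D3(BJ)/def2-SVP moves the barrier, counted from the reactant at its lowest located minimum, by 1.0 kcal/mol, which counts as about the same, both in electronic energy in the gas phase.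

Then come the three remaining levels, one after another. Set against B3LYP-D3(BJ)/def2-SVP, M06-2X/6-31G(d)//B3LYP-D3(BJ)/def2-SVP raises the barrier, counted from the reactant at its lowest located minimum, by 4.6 kcal/mol, both in electronic energy in the gas phase. Set against B3LYP-D3(BJ)/def2-SVP, PBE0-D3(BJ)/def2-TZVP//B3LYP-D3(BJ)/def2-SVP moves the barrier, counted from the reactant at its lowest located minimum, by 0.9 kcal/mol, which counts as about the same, both in electronic energy in the gas phase. Set against B3LYP-D3(BJ)/def2-SVP, ωB97X-D/6-311+G(d,p)//B3LYP-D3(BJ)/def2-SVP raises the barrier, counted from the reactant at its lowest located minimum, by 6.3 kcal/mol, both in electronic energy in the gas phase.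

And how high is the barrier itself at each level? In the same order of levels, with the saddle point and the minima on both sides kept as optimised at B3LYP-D3(BJ)/def2-SVP, the barrier in electronic energy above the reactant at its lowest located minimum in the gas phase comes to 39.3 kcal/mol at B3LYP-D3(BJ)/def2-SVP, 39.0 kcal/mol at B3LYP-D3(BJ)/6-31G(d), 38.3 kcal/mol at B3LYP-D3(BJ)/def2-TZVP, 43.8 kcal/mol at M06-2X/6-31G(d), 40.2 kcal/mol at PBE0-D3(BJ)/def2-TZVP and 45.6 kcal/mol at ωB97X-D/6-311+G(d,p).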